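`CO[C:6](=O)[C@@:9]1(C)[CH:5]=[CH:7][C:2](c2cc(F)cc(F)c2)=[CH:8]1>>CO[C:6](=O)[C@H:8]1[C:9](C)=[CH:5][CH:7]=[C:2]1c1cc(F)cc(F)c1`

`CO[C:6](=O)[C@@:9]1(C)[CH:5]=[CH:7][C:2](C2CC2)=[CH:8]1>>CO[C:6](=O)[C@H:8]1[C:9](C)=[CH:5][CH:7]=[C:2]1C1CC1`

The two reactions drawn here belong to one class: read from left to right, each is a [1,5]-sigmatropic shift of an acyl group around a cyclopentadiene ring.

Same in the 3,5-difluorophenyl member and the cyclopropyl member: the reactant is a cyclopentadiene, a five-membered carbon ring with two double bonds. The ring runs C9, C5, C7, C2, C8 and back to C9; C9 is its saturated carbon, and the double bonds are C7-C5 and C8-C2. C9 carries a methyl group and a methyl ester, attached through the ester's carbonyl carbon, C6. C5, C7 and C8 each carry a hydrogen.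

The bond changes are common to both: C6-C8 forms and C6-C9 breaks, so the ester group passes from C9 to its ring neighbour C8. Around the ring, C9-C5 rises to a double bond, C2-C7 rises to a double bond, C8-C2 drops to a single bond and C7-C5 drops to a single bond.

Now the one difference. The changed group sits on C2. It is a phenyl ring with two fluorines in the 3,5-difluorophenyl member and a three-membered carbon ring in the cyclopropyl member. C2 is an end of neither the bond that forms nor the bond that breaks; it is bonded directly to C8, the atom that takes up the ester group.

Each product is again a cyclopentadiene. C8 is now the saturated carbon, carrying a hydrogen and the ester group, C9 is a ring carbon of the diene with its methyl group, and C2 still bears the changed group.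

Gaps of 1.0 kcal/mol or less are left uncalled; each structure is the one optimised in the gas phase, with the solvent model added by a single-point calculation; all barriers here are electronic energies from one level, B3LYP-D3(BJ)/def2-SVP; the two barriers have the same kind of zero: the reactant at its lowest located minimum.

In the gas phase the calculation gives 26.5 kcal/mol for the 3,5-difluorophenyl member and 27.4 kcal/mol for the cyclopropyl member: 0.9 kcal/mol apart, and so too close to call.

The 3,5-difluorophenyl member comes to a barrier of 25.8 kcal/mol in a conductor-like polarizable continuum model of acetonitrile, the cyclopropyl member to one of 27.1 kcal/mol; the gap is 1.3 kcal/mol, and the lower barrier is the 3,5-difluorophenyl member's.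

The 3,5-difluorophenyl member's barrier moves by -0.7 kcal/mol from the gas phase to the conductor-like model of acetonitrile, the cyclopropyl member's by -0.3 kcal/mol; the cyclopropyl member's barrier less the 3,5-difluorophenyl member's makes a gap of +0.9 kcal/mol before the change and of +1.3 kcal/mol after, a move of 0.4 kcal/mol.

Across 119 counted pairs of 98 reactions in this class, the same change of medium moves a barrier by 0.4 kcal/mol in the median and a pair's gap by 0.3 kcal/mol, sizes without sign; eight of ten gaps move by 0.7 kcal/mol or less; of the 33 pairs whose gap is called in the gas phase, the order in the conductor-like model of acetonitrile is the same in 28, the reverse in none and too close to call in 5; this pair is among those counted.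

Turning to a further pair of the class, the gap in the conductor-like model of acetonitrile is estimated as the gap in the gas phase, plus or minus 0.7 kcal/mol in eight cases of ten; a single barrier moves further, though by less than twice as much: 0.4 kcal/mol in the median against 0.3 kcal/mol; these numbers leave aside how near the continuum model comes to the truth.

Here the gap moves by 0.4 kcal/mol, which is within the allowance of 0.7 kcal/mol; in the gas phase the two are too close to call; in the conductor-like model of acetonitrile the 3,5-difluorophenyl member has the lower barrier.

How often such an estimate holds was counted on some computed cases of the class; for further cases it may hold less often.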